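Which bonds have to be made and broken in `FC(F)[C:6]1=[C:3](Cl)[CH2:7][N:2]=[N:9][CH2:1]1>>FC(F)[C:6]([C:3](Cl)=[CH2:7])=[CH2:1].[N:2]#[N:9]`, and what stands on each side?

C7-N2 and C1-N9 are the two bonds that break, and each joins a ring nitrogen to a methylene carbon. The step drawn here, read from left to right, is a retro-Diels-Alder loss of dinitrogen from a 3,6-dihydropyridazine to a diene. No new bond joins two atoms that were apart in the drawing. The molecule on the left is a six-membered ring of four carbons and two nitrogens. The ring runs from C6 through C3, C7, N2 and N9 to C1 and closes back on C6, with double bonds at C3-C6 and N9-N2. C3 carries a chlorine atom. C6 carries the difluoromethyl group, whose carbon stands outside the ring and bears two fluorines and one hydrogen. C7 and C1 each carry two hydrogens. On the right stand two separate molecules. One is dinitrogen, made of N2 and N9, where N9-N2 rises to a triple bond. The other is an open chain of four carbons, C7, C3, C6 and C1, and it is the diene. In this chain, C7-C3 rises to a double bond and C6-C1 rises to a double bond, while C3-C6 drops to a single bond. C7 and C1 are its two methylene ends.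

Each reaction energy is taken between the separate, relaxed molecules of the two sides; all energies are electronic energies in the gas phase; the geometries come from B3LYP-D3(BJ)/def2-SVP and stay the same at both levels. For this step the calculation gives a reaction energy of -29.7 kcal/mol at B3LYP-D3(BJ)/def2-SVP and of -35.6 kcal/mol at ωB97M-V/def2-TZVP, a shift of -5.9 kcal/mol. Over 345 counted steps of this class, the median shift is -5.0 kcal/mol, with eight of ten between -6.5 kcal/mol and -3.4 kcal/mol; among those counted, this step lies inside that span. Given a further step of the class, the class's rule gives its reaction energy at ωB97M-V/def2-TZVP as the one at B3LYP-D3(BJ)/def2-SVP less 5.0 kcal/mol, give or take 1.6 kcal/mol, as far as that span reaches from the median; such a margin covers the move from one level to the other and says nothing of the error left at the second. This step by the rule: -29.7 kcal/mol less 5.0 kcal/mol comes to -34.7 kcal/mol; the value computed at ωB97M-V/def2-TZVP is -35.6 kcal/mol; 0.9 kcal/mol apart, inside the margin.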